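`COC(=O)[CH:8]=[N+:4]=[N-:1].CCO[C:7]#[CH:6]`

The ester group sits on C8 of `COC(=O)[CH:8]=[N+:4]=[N-:1]`, next to N4 and the chain end N1, and the ethoxy group sits on C7 of `CCO[C:7]#[CH:6]`, while C6 bears a hydrogen. The two molecules join to `CCO[C:7]1=[CH:6][C@@H:8](C(=O)OC)[N:4]=[N:1]1`. C8-C6 and N1-C7 are the new bonds, C8-N4 drops to a single bond, C6-C7 drops to a double bond, and a ring of five atoms closes. The step drawn here, read from left to right, is a 1,3-dipolar cycloaddition of a diazo compound to an alkyne.

The forecaster reasoned that the ethoxy group would push electron density onto C6 and, probably mistakenly, that the ester group would leave C8 electron poor (that carbon in fact remains the nucleophilic end of the diazo compound). It reasoned that C8 would therefore bond to C6 and that N1 would take the oxygen-bearing carbon C7. The forecaster expected this supposed match to lower the barrier compared with an unactivated alkyne. The forecaster judged that converting pi bonds into two sigma bonds would make the step strongly exothermic.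

The saddle point treated here has the reacting atoms in a ring of five atoms and is s-trans: the oxygen of the carbonyl group on C8 lies on the side of its bond to C8 away from the double bond C8-N4. Unless something else is named, barriers are counted from the separated molecules and given in electronic energy, in the gas phase, at ωB97M-V/def2-TZVP//B3LYP-D3(BJ)/def2-SVP. The calculation places this saddle point at a barrier of 20.3 kcal/mol at ωB97M-V/def2-TZVP//B3LYP-D3(BJ)/def2-SVP in the gas phase, in electronic energy, above the separated molecules. The blind forecast of 13.0 kcal/mol for the barrier in electronic energy above the separated molecules at ωB97M-V/def2-TZVP//B3LYP-D3(BJ)/def2-SVP in the gas phase came out 7.3 kcal/mol too low.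

That figure is one of several for the same saddle point. Zero-point energy gives a barrier of 21.2 kcal/mol at ωB97M-V/def2-TZVP//B3LYP-D3(BJ)/def2-SVP in the gas phase, in electronic energy with zero-point energy, above the separated molecules. Enthalpy gives a barrier of 20.8 kcal/mol at ωB97M-V/def2-TZVP//B3LYP-D3(BJ)/def2-SVP in the gas phase, in enthalpy, above the separated molecules. The free energy of activation is the difference in Gibbs free energy between the saddle point and the separated molecules at a given temperature and standard state. The harmonic free energy comes to a barrier of 33.6 kcal/mol at ωB97M-V/def2-TZVP//B3LYP-D3(BJ)/def2-SVP in the gas phase, in free energy (harmonic, 1 atm), above the separated molecules. The low modes after Grimme give a barrier of 34.6 kcal/mol at ωB97M-V/def2-TZVP//B3LYP-D3(BJ)/def2-SVP in the gas phase, in free energy (low modes after Grimme, 1 atm), above the separated molecules. A molar standard state gives a barrier of 31.7 kcal/mol at ωB97M-V/def2-TZVP//B3LYP-D3(BJ)/def2-SVP in the gas phase, in free energy (harmonic, 1 M), above the separated molecules, and with the low modes after Grimme it gives a barrier of 32.7 kcal/mol at ωB97M-V/def2-TZVP//B3LYP-D3(BJ)/def2-SVP in the gas phase, in free energy (low modes after Grimme, 1 M), above the separated molecules.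

The next variable is the level of theory. On the geometries optimised at B3LYP-D3(BJ)/def2-SVP, the saddle point's and those of the minima on both sides, the barrier in electronic energy above the separated molecules in the gas phase comes to 15.4 kcal/mol at B3LYP-D3(BJ)/def2-SVP, 21.0 kcal/mol at B3LYP/6-31G(d), 20.5 kcal/mol at M06-2X/6-311+G(d,p), 22.7 kcal/mol at ωB97X-D/def2-TZVP and 20.3 kcal/mol at ωB97M-V/def2-TZVP. The geometry's own level serves as the reference for three shifts. Set against B3LYP-D3(BJ)/def2-SVP, B3LYP/6-31G(d)//B3LYP-D3(BJ)/def2-SVP raises the barrier, counted from the separated molecules, by 5.6 kcal/mol; both barriers are in electronic energy in the gas phase. In the same comparison, set against B3LYP-D3(BJ)/def2-SVP, M06-2X/6-311+G(d,p)//B3LYP-D3(BJ)/def2-SVP raises the barrier, counted from the separated molecules, by 5.1 kcal/mol; both barriers are in electronic energy in the gas phase. Next, set against B3LYP-D3(BJ)/def2-SVP, ωB97X-D/def2-TZVP//B3LYP-D3(BJ)/def2-SVP raises the barrier, counted from the separated molecules, by 7.3 kcal/mol; both barriers are in electronic energy in the gas phase.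

A continuum medium is the final change. At B3LYP-D3(BJ)/def2-SVP, in electronic energy, a conductor-like polarizable continuum model of toluene in place of the gas phase raises the barrier, counted from the separated molecules, by 1.3 kcal/mol. With the second toluene model, at B3LYP-D3(BJ)/def2-SVP, in electronic energy, the SMD (solvation model based on density) continuum model of toluene in place of the gas phase moves the barrier, counted from the separated molecules, by 0.3 kcal/mol: the two values count as about the same. Turning to acetonitrile, at B3LYP-D3(BJ)/def2-SVP, in electronic energy, a conductor-like polarizable continuum model of acetonitrile in place of the gas phase raises the barrier, counted from the separated molecules, by 2.3 kcal/mol.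

The step leads on to the ring. The path closes with a -52.1 kcal/mol reaction energy at ωB97M-V/def2-TZVP//B3LYP-D3(BJ)/def2-SVP in the gas phase, in electronic energy, between the minima at the two ends of the path. The geometry's level gives a -47.2 kcal/mol reaction energy at B3LYP-D3(BJ)/def2-SVP in the gas phase, in electronic energy, between the minima at the two ends of the path. The separated molecules give a -57.1 kcal/mol reaction energy at ωB97M-V/def2-TZVP//B3LYP-D3(BJ)/def2-SVP in the gas phase, in electronic energy, between the separate, relaxed molecules of the two sides. The blind forecast of -45.0 kcal/mol for the reaction energy in electronic energy between the separate, relaxed molecules of the two sides at ωB97M-V/def2-TZVP//B3LYP-D3(BJ)/def2-SVP in the gas phase came out 12.1 kcal/mol too high.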